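In `C/[C:8]([C:2](N)=[O:5])=[CH:3]\N` the carbonyl carbon C2 carries an amino group and the oxygen O5, and it is bonded to C8, which bears a methyl group. C8 is joined by a double bond to C3, a carbon with one hydrogen and an amino group of its own. The chain O5, C2, C8, C3 thus holds two double bonds separated by one single bond, with a nitrogen substituent at C2 and at C3.

The product `C[C:8]1=[C:2](N)[O:5][C@H:3]1N` is a ring of four atoms made of these same centres. To reach it, C3-O5 forms. C8-C3 drops to a single bond, C2-C8 rises to a double bond, and C2-O5 drops to a single bond. C3 becomes a stereocentre attached to oxygen, nitrogen, carbon and hydrogen. The whole change reads `C/[C:8]([C:2](N)=[O:5])=[CH:3]\N>>C[C:8]1=[C:2](N)[O:5][C@H:3]1N`. At the saddle point the reacting atoms form a ring of four atoms, and no atom outside this set changes its partners.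

The structures as drawn tell which bonds change; they do not tell what the closure costs. The saddle point and the minima on both sides of it were optimised at B3LYP-D3(BJ)/def2-SVP, and every other level discussed below is a single point on those structures. Two questions are then open. How high is the barrier at the level of the geometries? And what do the other levels give for this one saddle point?

The convention comes before any energy: the level is B3LYP-D3(BJ)/def2-SVP in the gas phase and the energies are given in electronic energy, unless something else is named; a barrier is counted from the minimum at the reactant end of the path. For the ring closure the optimisation level yields a barrier of 44.0 kcal/mol in electronic energy above the minimum at the reactant end of the path at B3LYP-D3(BJ)/def2-SVP in the gas phase. Without the dispersion term, the single points return a barrier of 43.2 kcal/mol in electronic energy above the minimum at the reactant end of the path at B3LYP/def2-SVP//B3LYP-D3(BJ)/def2-SVP in the gas phase. The next level in the series assigns the step a barrier of 44.7 kcal/mol in electronic energy above the minimum at the reactant end of the path at M06-2X/def2-TZVP//B3LYP-D3(BJ)/def2-SVP in the gas phase. The remaining level of the series has a barrier of 42.3 kcal/mol in electronic energy above the minimum at the reactant end of the path at ωB97M-V/def2-TZVP//B3LYP-D3(BJ)/def2-SVP in the gas phase.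

What lies at the product end of the path? The energy of the four-membered product relative to the open amide comes out as a 40.4 kcal/mol reaction energy in electronic energy between the minima at the two ends of the path at B3LYP-D3(BJ)/def2-SVP in the gas phase. With the dispersion term left out, the same quantity is a 39.3 kcal/mol reaction energy in electronic energy between the minima at the two ends of the path at B3LYP/def2-SVP//B3LYP-D3(BJ)/def2-SVP in the gas phase. The two remaining levels place it at a 37.0 kcal/mol reaction energy in electronic energy between the minima at the two ends of the path at M06-2X/def2-TZVP//B3LYP-D3(BJ)/def2-SVP in the gas phase and at a 36.1 kcal/mol reaction energy in electronic energy between the minima at the two ends of the path at ωB97M-V/def2-TZVP//B3LYP-D3(BJ)/def2-SVP in the gas phase.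

The shifts of the barrier against the level of the geometries are taken in the same order. As for the dispersion correction, at B3LYP-D3(BJ)/def2-SVP, in electronic energy, the D3(BJ) dispersion term moves the barrier, counted from the minimum at the reactant end of the path, by 0.8 kcal/mol, which counts as about the same. In electronic energy in the gas phase, the change from B3LYP-D3(BJ)/def2-SVP to M06-2X/def2-TZVP//B3LYP-D3(BJ)/def2-SVP moves the barrier, counted from the minimum at the reactant end of the path, by 0.7 kcal/mol, which counts as about the same. In electronic energy in the gas phase, the change from B3LYP-D3(BJ)/def2-SVP to ωB97M-V/def2-TZVP//B3LYP-D3(BJ)/def2-SVP lowers the barrier, counted from the minimum at the reactant end of the path, by 1.6 kcal/mol.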